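The question is what the transition state looks like and how high the barrier stands when `[BH3-:5][NH3+:4]` passes H5 and H4 to `COC(=O)OC[CH:8]=[O:1]`. The forecaster could see these structures, the bonds that change, the level of theory, the medium and the question, and it could see no number of the calculation.

As drawn, from left to right, this step is a transfer of two hydrogens from an amine borane to a carbonyl group.

Partner A is `[BH3-:5][NH3+:4]`, which bears H5, N4, B5 and H4, and partner B is `COC(=O)OC[CH:8]=[O:1]`, which bears O1 and C8.

As drawn, B5 bears H5 and a formal negative charge, and N4 bears H4 and a formal positive charge. C8 and O1 make up the aldehyde end of partner B, and a methylene joins C8 to the carbonate group. Two bonds form, H5-C8 and H4-O1, and two break, B5-H5 and H4-N4. C8-O1 drops to a single bond.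

The forecaster reasoned that the hydrogen on boron should be hydride-like and the carbonyl carbon electrophilic, and that the hydrogen on nitrogen should be acidic and the carbonyl oxygen basic. The forecaster pictured both transfers in one cyclic transition state. The carbonate group was thought to draw electrons by induction through the methylene, and that should ease the attack on C8 somewhat. The forecaster expected the hydride transfer to be the more advanced because boron-hydrogen bonds should be long and weak. The proton should trail slightly because the nitrogen-hydrogen bond should be stronger. The forecaster concluded that H5-C8 and H4-O1 would both be stretched beyond their final lengths, that both would still be clearly bonding, and that H5-C8 would be the longer of the two. The forecaster argued that the step would run strongly downhill and that the transition state should therefore sit near the middle of the path. The forecaster guessed a single figure for the barrier from the complex of the partners.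

The transition state has a single imaginary frequency of 714i cm-1, and the path has a single stage.

The calculation places an H5-C8 distance of 1.11 Å at the product end of the path and an H5-C8 distance of 1.35 Å at the transition state. The forecast of 1.50 Å for H5-C8 is 0.15 Å longer than the calculated value.

The oxygen side comes next, with an H4-O1 distance of 0.97 Å at the product end of the path and an H4-O1 distance of 1.38 Å at the transition state. For this bond, the forecast of 1.40 Å for H4-O1 is 0.02 Å longer than the calculated value and counts as a hit.

Partner A starts with an H4-N4 distance of 1.02 Å at the reactant end of the path and a B5-H5 distance of 1.23 Å. The transition state has an H4-N4 distance of 1.15 Å at the transition state and a B5-H5 distance of 1.40 Å.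

For the electronic side of the step, by bond order is meant the Wiberg bond order in the IAO basis, by charge the IAO charge, at B3LYP-D3(BJ)/def2-SVP. The bond order of H5-C8 at the transition state, 0.46, is larger than that of H4-O1, 0.29, and the bond order of H4-N4 at the transition state, 0.60, is larger than that of B5-H5, 0.46. The two bonds between heavy atoms show a bond order of 1.37 for C8-O1 at the transition state and a bond order of 0.93 for B5-N4.

How far has each bond come? H5-C8 stands at 50% of its change in bond order, and B5-H5 stands at 52% of its change in bond order. H4-O1 stands at 34% of its change in bond order, and H4-N4 stands at 31% of its change in bond order. On average the four forming and breaking bonds stand at 42% of their change in bond order. As to its position along the path, the blind forecast that the transition state would be central holds: the saddle point is central.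

Between the partners, partner A has given up 0.30 e of charge at the transition state, and partner B has taken up 0.30 e of charge at the transition state. Among the frontier orbitals, the gap from the HOMO of partner B to the LUMO of partner A at B3LYP-D3(BJ)/def2-SVP, 7.4 eV, is larger than the gap from the HOMO of partner A to the LUMO of partner B at B3LYP-D3(BJ)/def2-SVP, 6.4 eV.

The energies remain. For these, energies are given in electronic energy with zero-point energy at ωB97M-V/def2-TZVP//B3LYP-D3(BJ)/def2-SVP in the gas phase, unless something else is named, and a barrier is counted from the complex of the two partners. On deformation, the electronic distortion energy of partner A at B3LYP-D3(BJ)/def2-SVP in the gas phase, 21.9 kcal/mol, is larger than that of partner B, 20.4 kcal/mol. Between the deformed partners the calculation has an electronic interaction energy of -46.6 kcal/mol between the two distorted partners at the transition state at B3LYP-D3(BJ)/def2-SVP in the gas phase. For the step from end to end there is a reaction energy in electronic energy with zero-point energy between the minima at the two ends of the path at ωB97M-V/def2-TZVP//B3LYP-D3(BJ)/def2-SVP in the gas phase that comes to -19.7 kcal/mol.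

How high is the barrier? With the saddle point and the minima on both sides kept as optimised at B3LYP-D3(BJ)/def2-SVP, the barrier in electronic energy with zero-point energy above the complex of the two partners in the gas phase comes to 9.3 kcal/mol at B3LYP-D3(BJ)/def2-SVP, 11.8 kcal/mol at B3LYP-D3(BJ)/6-31G(d), 6.1 kcal/mol at PBE0-D3(BJ)/def2-SVP, 10.7 kcal/mol at ωB97X-D/def2-SVP and 12.9 kcal/mol at ωB97M-V/def2-TZVP. The blind forecast of 22.0 kcal/mol for the barrier in electronic energy with zero-point energy above the complex of the two partners at ωB97M-V/def2-TZVP//B3LYP-D3(BJ)/def2-SVP in the gas phase lies 9.1 kcal/mol over the calculated value.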